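Look at the drawing with me first: `COC(=O)[C:3](C)=[N+:2]=[N-:9].c1cncc(C[C:8]#[CH:6])c1>>COC(=O)[C@@:3]1(C)[N:2]=[N:9][C:8](Cc2cccnc2)=[CH:6]1`. C3 carries a methyl group and an ester group, and it is bonded to N2, which leads on to the terminal N9. On the other partner, C6 is the bare end with its hydrogen, while C8 carries a methylene group that leads to a pyridine ring. What must happen? C3-C6 forms and N9-C8 forms, so a ring closes. That ring has five atoms. The step drawn here, read from left to right, is a 1,3-dipolar cycloaddition of a diazo compound to an alkyne.

How high should the climb be? The forecaster reasoned that the ester group would lower the frontier orbitals of the dipole. The alkyne was thought to be essentially unactivated. The forecaster argued that the methyl group on C3 would raise the barrier through lost conjugation at C3, but that reason is mistaken: the conjugation lost there is with the ester group, not the methyl group. And the energy of the whole step? The forecaster expected energy to be released, with two pi bonds traded for two sigma bonds. It reasoned that the ring with its quaternary C3 would lack any extra stabilization, so the release should be moderated.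

Now to the calculation. Energies are given in electronic energy at ωB97M-V/def2-TZVP//B3LYP-D3(BJ)/def2-SVP in the gas phase and a barrier is counted from the separated molecules, unless something else is named. The saddle point sits at a barrier that comes to 15.8 kcal/mol above the separated molecules, in electronic energy at ωB97M-V/def2-TZVP//B3LYP-D3(BJ)/def2-SVP in the gas phase. The blind forecast of 18.0 kcal/mol for the barrier in electronic energy above the separated molecules at ωB97M-V/def2-TZVP//B3LYP-D3(BJ)/def2-SVP in the gas phase lies 2.2 kcal/mol over the calculated value.

Is that the only barrier you can quote? Walk through the kinds of energy. Zero-point energy brings you to a barrier that comes to 16.9 kcal/mol above the separated molecules, in electronic energy with zero-point energy at ωB97M-V/def2-TZVP//B3LYP-D3(BJ)/def2-SVP in the gas phase. Enthalpy comes next, with a barrier that comes to 16.3 kcal/mol above the separated molecules, in enthalpy at ωB97M-V/def2-TZVP//B3LYP-D3(BJ)/def2-SVP in the gas phase. Then you reach the quantity that enters the rate constant: the height of the saddle point with every thermal term counted in. The harmonic treatment gives a barrier that comes to 31.2 kcal/mol above the separated molecules, in free energy (harmonic, 1 atm) at ωB97M-V/def2-TZVP//B3LYP-D3(BJ)/def2-SVP in the gas phase. The treatment after Grimme gives a barrier that comes to 31.7 kcal/mol above the separated molecules, in free energy (low modes after Grimme, 1 atm) at ωB97M-V/def2-TZVP//B3LYP-D3(BJ)/def2-SVP in the gas phase. Now change the standard state. The harmonic route arrives at a barrier that comes to 29.3 kcal/mol above the separated molecules, in free energy (harmonic, 1 M) at ωB97M-V/def2-TZVP//B3LYP-D3(BJ)/def2-SVP in the gas phase. The route after Grimme arrives at a barrier that comes to 29.8 kcal/mol above the separated molecules, in free energy (low modes after Grimme, 1 M) at ωB97M-V/def2-TZVP//B3LYP-D3(BJ)/def2-SVP in the gas phase.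

What about the level of theory, on the same geometries? The barrier in electronic energy above the separated molecules in the gas phase, always with the saddle point and the minima on both sides as optimised at B3LYP-D3(BJ)/def2-SVP, comes to 10.9 kcal/mol at B3LYP-D3(BJ)/def2-SVP, 14.1 kcal/mol at M06-2X/6-31G(d), 16.7 kcal/mol at ωB97X-D/6-311+G(d,p), 19.0 kcal/mol at ωB97X-D/def2-TZVP and 15.8 kcal/mol at ωB97M-V/def2-TZVP. Take the shifts in turn. With B3LYP-D3(BJ)/def2-SVP as the reference, M06-2X/6-31G(d)//B3LYP-D3(BJ)/def2-SVP gives a barrier, counted from the separated molecules, that is 3.2 kcal/mol higher, in electronic energy in the gas phase. Next, with B3LYP-D3(BJ)/def2-SVP as the reference, ωB97X-D/6-311+G(d,p)//B3LYP-D3(BJ)/def2-SVP gives a barrier, counted from the separated molecules, that is 5.8 kcal/mol higher, in electronic energy in the gas phase. Then, with B3LYP-D3(BJ)/def2-SVP as the reference, ωB97X-D/def2-TZVP//B3LYP-D3(BJ)/def2-SVP gives a barrier, counted from the separated molecules, that is 8.1 kcal/mol higher, in electronic energy in the gas phase.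

Where does the step lead? The path ends with a reaction energy of -43.6 kcal/mol between the minima at the two ends of the path, in electronic energy at ωB97M-V/def2-TZVP//B3LYP-D3(BJ)/def2-SVP in the gas phase. The calculation also has a reaction energy of -38.4 kcal/mol between the minima at the two ends of the path, in electronic energy at B3LYP-D3(BJ)/def2-SVP in the gas phase. You also get a reaction energy of -50.6 kcal/mol between the separate, relaxed molecules of the two sides, in electronic energy at ωB97M-V/def2-TZVP//B3LYP-D3(BJ)/def2-SVP in the gas phase. The blind forecast of -40.0 kcal/mol for the reaction energy in electronic energy between the separate, relaxed molecules of the two sides at ωB97M-V/def2-TZVP//B3LYP-D3(BJ)/def2-SVP in the gas phase lies 10.6 kcal/mol over the calculated value.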